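Starting from nothing but the drawing, how high is the barrier of this step, and what does its transition state look like?

Let us begin with what a forecaster had in hand before the calculation was opened. It could see the structures, the list of bonds that change, the level and the medium, and every number of the calculation was hidden from it. The step it looked at is `C/[CH:3]=[C:1](\N)[NH:6][CH:5](C)C>>C[CH2:3]/[C:1](N)=[NH+:6]\[C-:5](C)C`.

Read the left side slowly. C1 carries an amino group and is joined to N6 and, by a double bond, to C3. C3 bears a methyl group and one hydrogen. N6 carries one hydrogen and links C1 to C5, and C5 bears two methyl groups and the hydrogen H5. Now the right side. The former H5 sits on C3, and the drawing gives N6 a formal positive charge and C5 a formal negative one. So C3-H5 forms, C5-H5 breaks, C1-C3 drops to a single bond, and C1-N6 rises to a double bond.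

From this drawing the forecaster reasoned its way to a barrier and to a transition state. The forecaster mistakenly reasoned that H5 would have to leave C5 as a hydride, though as drawn it formally leaves as a proton. It argued that moving H5 would put a negative charge on C5 and a positive charge on N6. The forecaster judged such separated charges to be very costly. It thought the two methyl groups on C5 would make the negative charge worse still. From all this it concluded that the step would be strongly uphill. The forecaster inferred that the transition state would resemble the product and be late. It pictured H5 largely moved over to C3 and C5-H5 considerably stretched. It guessed a length for each of these two bonds. The forecaster argued that poor orbital alignment would add to the cost, and that C3 would have to pyramidalize. It guessed a figure for the barrier as well.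

Now we can open the calculation. For the energies, barriers are counted from the minimum at the reactant end of the path; unless something else is named they are given in electronic energy, in the gas phase, at B3LYP-D3(BJ)/def2-SVP. Start with the two ends of the path. The calculation arrives at a 37.8 kcal/mol reaction energy in electronic energy between the minima at the two ends of the path at B3LYP-D3(BJ)/def2-SVP in the gas phase.

Next, the top of the climb. The step has a barrier of 49.0 kcal/mol in electronic energy above the minimum at the reactant end of the path at B3LYP-D3(BJ)/def2-SVP in the gas phase. The blind forecast of 62.0 kcal/mol for the barrier in electronic energy above the minimum at the reactant end of the path at B3LYP-D3(BJ)/def2-SVP in the gas phase lies 13.0 kcal/mol over the calculated value.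

What happens on the way up? The path has a single stage, and along the path C5-H5 and C3-H5 change together.

Let us take the two bonds of the moving hydrogen one at a time, beginning with the new one. The optimised structures have C3-H5 at 1.10 Å at the product end of the path, and C3-H5 at 1.32 Å at the transition state. The forecast of 1.35 Å for C3-H5 is 0.03 Å longer than the calculated value and counts as a hit.

The old bond to hydrogen comes next. Here the path shows C5-H5 at 1.10 Å at the reactant end of the path, and C5-H5 at 1.65 Å at the transition state. The forecast of 1.55 Å for C5-H5 is 0.10 Å shorter than the calculated value and counts as a hit.

The last question is how far the bonds have come. The charges are IAO charges and the bond orders are of Wiberg's kind, in the IAO basis. The moving hydrogen shares a bond order of 0.58 for C3-H5 at the transition state and a bond order of 0.33 for C5-H5. Around it, the heavy atoms show a bond order of 1.04 for C5-N6 and a bond order of 1.19 for C1-C3. C3-H5 has made 61% of its change in bond order, and C5-H5 has made 64% of its change in bond order. On average the two forming and breaking bonds stand at 63% of their change in bond order. The blind forecast that the transition state would be late holds: the transition state is late. With the geometries unchanged, a better level, ωB97M-V/def2-TZVP, gives this step a barrier of 54.6 kcal/mol and a reaction energy of +45.0 kcal/mol.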